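Student: One saddle point, and I see several numbers quoted for its barrier. How high is the barrier of this step?

Tutor: Begin with the drawing, and take your time over it: `c1(N(C)C)c2c(O[C@@H](CCN(C)C)CN(C2=O)C)c[n:2]c1.[CH2:5](C=C)[Br:9]>>CN(C)c1c2C(N(C[C@@H](Oc2c[n+:2](c1)[CH2:5]C=C)CCN(C)C)C)=O.[Br-:9]`

The substrate has two fused rings, one six-membered and one seven-membered, and the seven-membered ring holds an ether oxygen and an amide group. N2 is the nitrogen of the pyridine-type ring. In the reactant it carries no substituent, and both ring carbons beside it bear hydrogen. The carbons beyond those two carry the ether oxygen on one side and a dimethylamino group on the other. C5 is a methylene carbon that bears Br9 and a vinyl group. In the product N2 carries the allyl group and a positive formal charge, and Br9 is a bromide ion. So N2-C5 forms and C5-Br9 breaks. What happens here is a halide displacement at carbon by the ring nitrogen of a pyridine-type heteroarene.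

Three questions open up here. How high is the saddle point? What becomes of that number when the kind of energy changes? From where is it counted? Take them in turn.

Barriers start from the isolated molecules, as gas-phase electronic energy, unless noted. Both geometries and energies were computed with a neural network potential, OrbMol v2. The calculation gives the step a barrier of 22.8 kcal/mol, in electronic energy, above the separate molecules. The barrier is that of one initial conformer.

Now the kind of energy. The free energy here treats low modes after Grimme: each vibration's entropy lies between that of a harmonic oscillator and that of a free rotor, and the softer the vibration, the closer to the rotor, while zero-point energy and enthalpy stay harmonic. On the scale of free energy (298 K, 1 atm, low modes treated after Grimme), the barrier from the separate molecules stands 13.7 kcal/mol higher than in electronic energy. The number that results is a barrier of 36.5 kcal/mol, in free energy, above the separate molecules.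

From where is the barrier counted? Two partners offer two zeros. Counting from the partners' complex instead of the separate molecules puts 6.0 kcal/mol on the electronic barrier. Written out, the step then has a barrier of 28.8 kcal/mol, in electronic energy, above the two partners' complex. Its free-energy counterpart is a barrier of 29.5 kcal/mol, in free energy, above the complex of both partners. The potential approximates ωB97M-V with def2-TZVPD.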